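`C[C:3](=O)[N:5](O)[N:7](C)[NH2:6]`

Start with the bonds, class. C3-N6 forms. N5-C3 breaks, and N7-N6 breaks. That is the whole list of bonds made and lost, and you can read it straight off the labelled reaction: `C[C:3](=O)[N:5](O)[N:7](C)[NH2:6]>>C/[N:7]=[N:5]\O.C[C:3](=O)[NH2:6]`.

Look at the reactant, `C[C:3](=O)[N:5](O)[N:7](C)[NH2:6]`. C3 is the carbonyl carbon of an acetyl group, and it hangs on N5, which also carries a hydroxyl group. N5 is bonded to N7, N7 carries a methyl group, and the amino nitrogen N6 sits on N7. What comes out? The amide `CC(N)=O`, in which the acetyl carbon now holds the amino nitrogen, and `C/[N:7]=[N:5]\O`, in which N5-N7 rises to a double bond. So the acetyl group and the amino group leave their neighbouring nitrogens joined to each other.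

Which atoms take part? C3, N5, N7 and N6, and you can trace them round: C3 to N5, N5 to N7, N7 to N6, and N6 back to C3 by the new bond. At the transition state the reacting atoms form a ring of four atoms.

Now the questions you want answered. Where on the path does the transition state lie? How do the two breaking bonds stand relative to each other there? And how high is the climb?

Two conventions before any number. On energies: unless something else is named, an energy here is an electronic energy at B3LYP-D3(BJ)/def2-SVP in the gas phase, and a barrier is counted from the minimum at the reactant end of the path. On bonding: the bond orders are of Wiberg's kind, in the IAO basis.

Walk the path from the reactant end. Keep your eye on the gap between the carbonyl carbon and the amino nitrogen, and on the two bonds that are to go. 1% into the stretch of the path in which the bonds change, the electronic energy at B3LYP-D3(BJ)/def2-SVP in the gas phase stands at 14.1 kcal/mol above the minimum at the reactant end of the path; C3-N6 is 2.36 Å long (bond order 0.05), N5-C3 is 1.45 Å long (0.99), N7-N6 is 1.42 Å long (1.01).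

What do you look at next? The same three contacts, this time at the top of the profile. Where is that top? In the calculation, the transition state comes at 51% of the stretch of the path in which the bonds change. At that place, 51% into the stretch of the path in which the bonds change, the electronic energy at B3LYP-D3(BJ)/def2-SVP in the gas phase stands at 48.7 kcal/mol above the minimum at the reactant end of the path; C3-N6 is 1.67 Å long (bond order 0.68), N5-C3 is 1.69 Å long (0.63), N7-N6 is 1.80 Å long (0.59).

How is such a position to be classed? Judged by how far the bond changes have come, the transition state is central. And the two bonds that are being given up, how do they compare? The computed bond orders say that at the transition state, N5-C3 and N7-N6 are about equally far along. Is there any stop along the way? On this, the path has a single stage.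

That leaves the height. The path's own profile yields a 48.7 kcal/mol barrier in electronic energy above the minimum at the reactant end of the path at B3LYP-D3(BJ)/def2-SVP in the gas phase. Does a second treatment of the energy on the same geometries give another figure? It returns a 50.6 kcal/mol barrier in electronic energy above the minimum at the reactant end of the path at ωB97M-V/def2-TZVP//B3LYP-D3(BJ)/def2-SVP in the gas phase.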